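`CC(C)=[C:9]=[C:8]=[C:2](C)[NH2:5]`

An amino group and a methyl group share C2 in the step `CC(C)=[C:9]=[C:8]=[C:2](C)[NH2:5]>>CC(C)=[C:9]1[C-:8]=[C:2](C)[NH2+:5]1`. A carbon-nitrogen bond forms and a carbon-carbon double bond becomes a single bond: this step and the other members of its class, steps that start from one molecule, taken from a public data set and computed anew, share this pattern of bonds. The sorting looks at the changing bonds and at which of them share an atom, at nothing beyond in the molecule; the members hold up to 10 non-hydrogen atoms.

The reactant is an open chain of four carbons joined by three cumulated double bonds. C2 stands at one end of that chain, carrying the amino nitrogen N5 and its methyl group. The far end of the chain is a carbon with two methyl groups, and it is double-bonded to C9. C8 and C9 are the two inner carbons, and neither bears a hydrogen or any other group. Along the chain, C2 and C8 lie between N5 and C9. The new bond N5-C9 forms, joining the nitrogen to an inner carbon, and C8-C9 drops to a single bond. The product holds a four-membered ring of N5, C2, C8 and C9. N5 now bears two hydrogens and a positive formal charge, while C8 bears a negative formal charge and no hydrogen, on the opposite corner of the ring. C9 now bears the double bond to the dimethyl carbon outside the ring, and C2 bears its methyl group and a ring double bond to C8.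

Electronic energies in the gas phase, barriers from the minimum at the reactant end of the path; both levels on geometries from B3LYP-D3(BJ)/def2-SVP. The barrier of this step: 62.1 kcal/mol at B3LYP/def2-SVP; 60.7 kcal/mol at B3LYP-D3(BJ)/def2-SVP; the move, -1.4 kcal/mol. Of its class 96 steps are computed alike: for them that move has a median of -0.4 kcal/mol, and eight of ten lie between -1.3 kcal/mol and +0.4 kcal/mol: this step lies under the lower end of that span. The class's median move is small, -0.4 kcal/mol, so it is the allowance that counts; the barrier at B3LYP-D3(BJ)/def2-SVP of a next step computed alike is estimated by its barrier at B3LYP/def2-SVP with the class's median added, give or take 0.9 kcal/mol: eight of ten or more of the counted steps lay inside. With nothing added this step's barriers at B3LYP/def2-SVP and at B3LYP-D3(BJ)/def2-SVP lie 1.4 kcal/mol apart; the class's median added gives a sum of 61.7 kcal/mol, 1.0 kcal/mol away: outside the allowance. This step is one of the 96 steps counted.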